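The walk begins at the chlorine in `c1ccc(-c2nc(-c3ccccc3)n[c:5]([NH:2][C:8]([c:3]3ccc(Cl)c[cH:6]3)=[O:7])[cH:1]2)cc1`. The chlorine sits on a benzene ring, opposite C3, and C3 is bonded to the carbonyl carbon C8, which carries O7. From C8 the chain passes to N2, which bears H2 and C5; C5 belongs to a pyrimidine ring, with C1 beside it and phenyl groups on the far side of that ring. The moving part is the bond C8-N2. The step is a rotation about the carbon-nitrogen bond of an N-aryl amide. The side of O7 is held by H2 at the start and by C5 at the end. The origin of coordinates and energies is a neural network potential named OrbMol v2.

The forecaster took the start for the unusual arrangement, with H2 on the oxygen side and the pyrimidine ring pressed against the chlorophenyl ring, the two forced to twist and stack face to face at a cost in conjugation. The end it read as the ordinary amide geometry, where the pyrimidine could lie almost flat with the amide plane, the hydrogen on C1 could touch O7 weakly, and the ring nitrogen sat harmlessly beside H2. It therefore judged the motion downhill, by somewhat more than for a plain anilide, the flat end form being especially well suited to this heteroaryl ring. The barrier it traced to breaking the overlap of the nitrogen lone pair with the carbonyl, and it reasoned that the electron-poor pyrimidine already drew on that lone pair, weakening the amide resonance and keeping the nitrogen partly stabilised at the saddle. Counted from the higher-lying start, the climb looked correspondingly reduced. At the saddle it pictured C8-N2 losing its partial double-bond character and stretching, yet stopping short of a full single bond, with the nitrogen pyramidalising only modestly.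

The potential approximates ωB97M-V in def2-TZVPD. The calculation then traced the turn from one minimum to the other. Barriers count from the starting minimum, in gas-phase electronic energy. The climb from there meets a barrier of 9.5 kcal/mol. The path was followed from a single initial conformer. Counted from the start, the final form is 3.4 kcal/mol lower. The end form faces a barrier of 12.9 kcal/mol for the way back.

C8-N2 runs from 1.38 Å through 1.44 Å at the saddle to 1.37 Å. Two torsions follow the turn. The torsion O7-C8-N2-H2 reads 75° at the saddle point, against about 15° at the start and about 170° at the end. The torsion angle O7-C8-N2-C5 runs from about -160° at the start to -66° at the saddle point and to about -5° at the end. At the transition state both groups on N2 lean toward O7, one on each face of the carbonyl plane. At the saddle point the angle sum at N2 comes to about 350°; it is 360° at the start and 360° at the end. Only one of the two ways over the top was computed. The pyrimidine ring answers on the nitrogen side. The tilt about N2-C5, counted from flat, is about 15° at the start, about 25° at the transition state and about 5° at the end. The group joined through C8-C3 turns as well. At the saddle point the twist about C8-C3 (zero when flat) comes to about 5°; it is about 45° at the start and about 25° at the end.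

Three verdicts close the comparison. For the barrier the guess stood at 10.5 kcal/mol, 1.0 kcal/mol too high. For end minus start the guess stood at -5.5 kcal/mol, 2.1 kcal/mol too low. For the axis at the transition state the guess, 1.44 Å, equals what was computed.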